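Notes for later. Start with the groups as drawn in `F[C:2](F)(F)[N+:5]#[C-:3]>>F[C:2](F)(F)[C:3]#[N:5]`: a trifluoromethyl group sits on N5, and the other neighbour of N5 is the terminal carbon C3, which bears nothing else. As drawn, from left to right, this step is a rearrangement of an isocyanide to a nitrile.

The reactant is an open-chain molecule of six atoms, none of them hydrogen. Its carbon C2 carries three fluorines and has one further bond, to N5. N5 stands in the middle of the isocyanide unit: it is bonded to C2 and, by a triple bond, to C3. The formal charges sit on that unit as well, plus on N5 and minus on C3, so the molecule is neutral overall, with the two charges on neighbouring atoms.

Which bonds change can be read straight off the two sides of the arrow. C2-N5 breaks. C2-C3 forms. Both bonds have C2 at one end, and the two atoms at their other ends, N5 and C3, are bonded to each other on both sides. C3-N5 is drawn as a triple bond in the reactant and in the product. The three fluorines stay on C2, and no carbon-fluorine bond is among those that change. There is one molecule on the left and one on the right, built from the same six atoms.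

New in the product is the C2-C3 bond: C3 now bears the trifluoromethyl group and the triple bond to N5, N5 is the terminal atom with nothing else on it, and the formal charges are gone.

In this class one molecule passes through the saddle point; level, geometries and harmonic frequencies: B3LYP-D3(BJ)/def2-SVP; an ideal gas, 298.15 K, 1 atm; barriers count from the reactant at its lowest located minimum. From electronic to Gibbs free energy a barrier adds three changes: zero-point energy, thermal enthalpy, and entropy times minus the temperature. The barrier goes from 54.0 kcal/mol in electronic energy to 51.5 kcal/mol in free energy: by -2.5 kcal/mol. The entropy term alone comes to -0.9 kcal/mol: a single molecule keeps its translation and nearly all its rotation on the way to the saddle point. Over 192 counted reactions of the class: a median of -1.5 kcal/mol, -1.9 kcal/mol to -1.3 kcal/mol for four in five; here it lies under that range. For a further reaction of the class: its electronic barrier less 1.5 kcal/mol, margin 0.4 kcal/mol: enough in at least four of five counted reactions. What the median correction gives here, 52.5 kcal/mol, misses the computed 51.5 kcal/mol by 1.0 kcal/mol: outside the margin.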